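`C[C:9](C)=[CH2:1].C[CH:3]([NH2:7])[NH2:4]`

The ring of reacting atoms at the saddle point has six members, C9, C1, H4, N4, C3 and N7, and I start from the reaction as drawn: `C[C:9](C)=[CH2:1].C[CH:3]([NH2:7])[NH2:4]>>[H]/[N:4]=[CH:3]\C.C[C:9](C)([CH3:1])[NH2:7]`.

I read the left side. In `C[C:9](C)=[CH2:1]` a double bond joins C9 and C1, and C9 carries two methyl groups. In `C[CH:3]([NH2:7])[NH2:4]` one carbon, C3, holds two nitrogens, N7 and N4, plus a methyl group. H4 sits on N4.

Now I compare with the right side. N7 has moved from C3 to C9. H4 has moved from N4 to C1. I write each change down. C1-H4 forms. C9-N7 forms. H4-N4 breaks. N7-C3 breaks. C3-N4 rises to a double bond. C9-C1 drops to a single bond. All six changes belong to this one step.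

Next I fix where the structures come from. The saddle point and the minima on both sides were optimised at B3LYP-D3(BJ)/def2-SVP. Every other level here is a single point on those geometries.

Three questions are open. What does each other level do to the barrier? How high is the barrier at each level? What is the reaction energy at each level?

I settle the terms before any number: unless something else is named, an energy here is an electronic energy at B3LYP-D3(BJ)/def2-SVP in the gas phase, and a barrier is counted from the separated molecules.

I take the shifts one at a time. What does the dispersion term do? At B3LYP-D3(BJ)/def2-SVP, in electronic energy, the D3(BJ) dispersion term lowers the barrier, counted from the separated molecules, by 7.7 kcal/mol.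

Now I take the next shift. Set against B3LYP-D3(BJ)/def2-SVP, M06-2X/def2-TZVP//B3LYP-D3(BJ)/def2-SVP raises the barrier, counted from the separated molecules, by 5.1 kcal/mol, both in electronic energy in the gas phase.

Then I take the last shift. Set against B3LYP-D3(BJ)/def2-SVP, ωB97M-V/def2-TZVP//B3LYP-D3(BJ)/def2-SVP raises the barrier, counted from the separated molecules, by 5.1 kcal/mol, both in electronic energy in the gas phase.

With the shifts written down, I go to the barriers themselves, in the same order. I start at the geometry's own level. The calculation gives a barrier in electronic energy above the separated molecules at B3LYP-D3(BJ)/def2-SVP in the gas phase that comes to 45.5 kcal/mol. Next in line stands a barrier in electronic energy above the separated molecules at B3LYP/def2-SVP//B3LYP-D3(BJ)/def2-SVP in the gas phase that comes to 53.2 kcal/mol. After it I note a barrier in electronic energy above the separated molecules at M06-2X/def2-TZVP//B3LYP-D3(BJ)/def2-SVP in the gas phase that comes to 50.6 kcal/mol. The fourth computed value is a barrier in electronic energy above the separated molecules at ωB97M-V/def2-TZVP//B3LYP-D3(BJ)/def2-SVP in the gas phase that comes to 50.6 kcal/mol.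

One question remains: how do the two sides of the reaction stand against each other? I keep the same order of levels. I write down a reaction energy in electronic energy between the separate, relaxed molecules of the two sides at B3LYP-D3(BJ)/def2-SVP in the gas phase that comes to -3.3 kcal/mol. Beside it goes a reaction energy in electronic energy between the separate, relaxed molecules of the two sides at B3LYP/def2-SVP//B3LYP-D3(BJ)/def2-SVP in the gas phase that comes to -2.4 kcal/mol. Then comes a reaction energy in electronic energy between the separate, relaxed molecules of the two sides at M06-2X/def2-TZVP//B3LYP-D3(BJ)/def2-SVP in the gas phase that comes to -3.0 kcal/mol. The fourth entry is a reaction energy in electronic energy between the separate, relaxed molecules of the two sides at ωB97M-V/def2-TZVP//B3LYP-D3(BJ)/def2-SVP in the gas phase that comes to -3.7 kcal/mol.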